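Start with the groups on and beside the reacting atoms in `FC(F)(F)/[C:9]([CH:8]=[CH2:2])=[CH:5]\COC/[CH:3]=[CH:1]/C(F)(F)F>>FC(F)(F)[C:9]1=[CH:8][CH2:2][C@H:1](C(F)(F)F)[C@H:3]2COC[C@H:5]12`. A trifluoromethyl group sits on C1 and a second one sits on C9, and C5 and C3 are linked through a chain of methylene, ether oxygen and methylene. The step drawn here, read from left to right, is an intramolecular Diels-Alder reaction.

What changes? The new bonds are C2-C1 and C5-C3. C2-C8, C9-C5 and C1-C3 each drop to a single bond, and C8-C9 rises to a double bond. The product carries a six-membered carbon ring fused to a five-membered ring that holds the oxygen. At the saddle point the ring fusion is trans.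

What would you expect from these structures? The forecaster reasoned that the group on C1 would lower the empty orbital of the alkene and help the diene donate into it. The group on C9 was expected to pull electron density from the diene and weaken that donation. The forecaster judged the electronic match mediocre and expected a barrier slightly above that of a plain unactivated case. It reasoned that the trade of two pi bonds for two carbon-carbon single bonds would release energy. It expected the trans ring fusion and the two trifluoromethyl groups to trim that release slightly.

So which barrier do we mean? Barriers are counted from the reactant at its lowest located minimum; unless something else is named they are given in electronic energy, in the gas phase, at ωB97M-V/def2-TZVP//B3LYP-D3(BJ)/def2-SVP. The calculation gives a 21.2 kcal/mol barrier in electronic energy above the reactant at its lowest located minimum at ωB97M-V/def2-TZVP//B3LYP-D3(BJ)/def2-SVP in the gas phase. The blind forecast of 28.0 kcal/mol for the barrier in electronic energy above the reactant at its lowest located minimum at ωB97M-V/def2-TZVP//B3LYP-D3(BJ)/def2-SVP in the gas phase was 6.8 kcal/mol too high.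

Now change the kind of energy. With zero-point energy included, you read a 22.1 kcal/mol barrier in electronic energy with zero-point energy above the reactant at its lowest located minimum at ωB97M-V/def2-TZVP//B3LYP-D3(BJ)/def2-SVP in the gas phase. The enthalpy of activation is the enthalpy of the saddle point minus the enthalpy of the reactant. For this step you find a 20.8 kcal/mol barrier in enthalpy above the reactant at its lowest located minimum at ωB97M-V/def2-TZVP//B3LYP-D3(BJ)/def2-SVP in the gas phase. The free energy brings a 26.1 kcal/mol barrier in free energy (harmonic, 1 atm) above the reactant at its lowest located minimum at ωB97M-V/def2-TZVP//B3LYP-D3(BJ)/def2-SVP in the gas phase. Moving the standard state, you have a 26.1 kcal/mol barrier in free energy (harmonic, 1 M) above the reactant at its lowest located minimum at ωB97M-V/def2-TZVP//B3LYP-D3(BJ)/def2-SVP in the gas phase. Treating the low modes after Grimme, you see a 24.5 kcal/mol barrier in free energy (low modes after Grimme, 1 atm) above the reactant at its lowest located minimum at ωB97M-V/def2-TZVP//B3LYP-D3(BJ)/def2-SVP in the gas phase. With that treatment and the other standard state, you arrive at a 24.5 kcal/mol barrier in free energy (low modes after Grimme, 1 M) above the reactant at its lowest located minimum at ωB97M-V/def2-TZVP//B3LYP-D3(BJ)/def2-SVP in the gas phase.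

And the level of theory? Keeping the structures of the saddle point and of the minima on both sides as B3LYP-D3(BJ)/def2-SVP gave them, the barrier in electronic energy above the reactant at its lowest located minimum in the gas phase is 15.2 kcal/mol at B3LYP-D3(BJ)/def2-SVP, 13.3 kcal/mol at PBE0-D3(BJ)/def2-SVP, 18.5 kcal/mol at ωB97X-D/def2-SVP, 22.6 kcal/mol at ωB97X-D/def2-TZVP and 21.2 kcal/mol at ωB97M-V/def2-TZVP. Take the shifts one at a time. Going from B3LYP-D3(BJ)/def2-SVP to PBE0-D3(BJ)/def2-SVP//B3LYP-D3(BJ)/def2-SVP, in electronic energy in the gas phase, lowers the barrier, counted from the reactant at its lowest located minimum, by 1.9 kcal/mol. Going from B3LYP-D3(BJ)/def2-SVP to ωB97X-D/def2-SVP//B3LYP-D3(BJ)/def2-SVP, in electronic energy in the gas phase, raises the barrier, counted from the reactant at its lowest located minimum, by 3.3 kcal/mol. Going from B3LYP-D3(BJ)/def2-SVP to ωB97X-D/def2-TZVP//B3LYP-D3(BJ)/def2-SVP, in electronic energy in the gas phase, raises the barrier, counted from the reactant at its lowest located minimum, by 7.4 kcal/mol.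

Where does the step lead? The path has a reaction energy of -46.6 kcal/mol in electronic energy between the minima at the two ends of the path at ωB97M-V/def2-TZVP//B3LYP-D3(BJ)/def2-SVP in the gas phase. It also has a reaction energy of -43.2 kcal/mol in electronic energy between the minima at the two ends of the path at B3LYP-D3(BJ)/def2-SVP in the gas phase. The step shows a reaction energy of -45.1 kcal/mol in electronic energy between the separate, relaxed molecules of the two sides at ωB97M-V/def2-TZVP//B3LYP-D3(BJ)/def2-SVP in the gas phase. The blind forecast of -33.0 kcal/mol for the reaction energy in electronic energy between the separate, relaxed molecules of the two sides at ωB97M-V/def2-TZVP//B3LYP-D3(BJ)/def2-SVP in the gas phase was 12.1 kcal/mol too high.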